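First look at the structures: `C1CC1C(C1CC1)=[S:2].C[C@@:8]1(C(F)(F)F)[O:1][O:5]1>>C1CC1C(C1CC1)=[S:2]=[O:1].C[C:8](C(F)(F)F)=[O:5]`. The forecaster thought of a direct oxygen transfer: the thiocarbonyl sulfur should attack one oxygen of the three-membered ring, and that oxygen should detach and leave a carbonyl behind.

Reading the drawing for myself: S2 is double-bonded to a carbon bearing two cyclopropyl rings. O1, O5 and C8 form a three-membered ring, and C8 also bears a methyl group and a trifluoromethyl group. In the drawing S2-O1 forms, O1-O5 breaks and O1-C8 breaks. As drawn, from left to right, this step is an oxidation of a thiocarbonyl compound at sulfur to a sulfine by a dioxirane. Partner A is `[S:2]=C(C1CC1)C1CC1`, which bears S2, and partner B is `C[C:8]1(C(F)(F)F)[O:1][O:5]1`, which bears O1, O5 and C8.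

Now the forecaster's reasoning on the barrier. It reasoned that the sulfur should carry a high-lying, diffuse lone pair. The forecaster thought that the two cyclopropyl rings should donate into the thiocarbonyl carbon and make the sulfur richer still in electrons. The sulfur should then be a soft, strong nucleophile toward the peroxide oxygen. On the other partner, the trifluoromethyl group was expected to polarize and weaken the oxygen-oxygen bond and to make the ring oxygen a better acceptor. The methyl group should do little. The forecaster concluded that these groups should push the barrier down.

For the shape of the saddle point, the forecaster reasoned that a strongly exothermic step should have an early transition state. The forecaster expected S2-O1 to be still long there because a sulfur nucleophile should form long bonds. It expected O1-C8 to stay only slightly stretched from its ring value. The forecaster reasoned that O1-C8 should cleave fully only once the new carbonyl began to form at C8.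

On to the calculation, starting with the saddle point itself. The optimised structure has a single imaginary frequency of 140i cm-1. In the ring, the calculation has O1-O5 measuring 1.51 Å at the reactant end of the path, and the saddle point then has O1-O5 measuring 1.75 Å at the transition state.

Next, the new bond. It ends as S2-O1 measuring 1.52 Å at the product end of the path, and the transition state has S2-O1 measuring 2.40 Å at the transition state. The forecast of 2.20 Å for S2-O1 is 0.20 Å shorter than the calculated value.

Now the ring bond at the transferring oxygen. The starting ring has O1-C8 measuring 1.38 Å at the reactant end of the path, and the transition state has O1-C8 measuring 1.39 Å at the transition state. The forecast of 1.48 Å for O1-C8 is 0.09 Å longer than the calculated value and counts as a hit.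

How far has each bond come? Charges are IAO charges and bond orders are Wiberg bond orders in the IAO basis, at B3LYP-D3(BJ)/def2-SVP. The optimised saddle point carries S2-O1 with a bond order of 0.30 at the transition state, O1-O5 with a bond order of 0.64 and O1-C8 with a bond order of 0.93. Set against the two ends of the path, S2-O1 stands at 24% of its change in bond order, O1-O5 stands at 32% of its change in bond order and O1-C8 stands at 2% of its change in bond order. The three forming and breaking bonds have made 19% of their change in bond order on average. On the position of the saddle point, the blind forecast that the transition state would be early holds: the saddle point is early.

Then the motion over the saddle point. S2-O1 makes up 66% of the stretching of the three forming and breaking bonds in the imaginary mode, O1-O5 makes up 33% of the stretching of the three forming and breaking bonds in the imaginary mode and O1-C8 makes up 1% of the stretching of the three forming and breaking bonds in the imaginary mode.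

Charge next, atom by atom. The sulfur has a charge of -0.17 e on S2 at the reactant end of the path and then a charge of 0.04 e on S2 at the transition state. The transferring oxygen has a charge of -0.21 e on O1 at the reactant end of the path and then a charge of -0.30 e on O1 at the transition state. Between the partners, partner A has given up 0.31 e of charge at the transition state, and partner B has taken up 0.31 e of charge at the transition state. The frontier orbitals belong in the same note: partner A has the HOMO of partner A at -5.7 eV at B3LYP-D3(BJ)/def2-SVP, and partner B has the LUMO of partner B at -1.4 eV at B3LYP-D3(BJ)/def2-SVP. The gap from the HOMO of partner A to the LUMO of partner B at B3LYP-D3(BJ)/def2-SVP, 4.3 eV, is smaller than the gap from the HOMO of partner B to the LUMO of partner A at B3LYP-D3(BJ)/def2-SVP, 6.5 eV.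

That leaves the energies. The setting, unless another is named: electronic energy, ωB97M-V/def2-TZVP//B3LYP-D3(BJ)/def2-SVP, the gas phase, with a barrier measured from the complex of the two partners. Across the whole step the calculation gives a reaction energy that comes to -55.7 kcal/mol between the minima at the two ends of the path, in electronic energy at ωB97M-V/def2-TZVP//B3LYP-D3(BJ)/def2-SVP in the gas phase. Now the climb to the saddle point. In the calculation, with the saddle point and the minima on both sides kept as optimised at B3LYP-D3(BJ)/def2-SVP, the barrier in electronic energy above the complex of the two partners in the gas phase comes to 1.9 kcal/mol at B3LYP-D3(BJ)/def2-SVP, 5.3 kcal/mol at PBE0-D3(BJ)/def2-SVP, 9.8 kcal/mol at ωB97X-D/def2-SVP, 9.8 kcal/mol at ωB97X-D/def2-TZVP and 11.1 kcal/mol at ωB97M-V/def2-TZVP. The blind forecast of 7.0 kcal/mol for the barrier in electronic energy above the complex of the two partners at ωB97M-V/def2-TZVP//B3LYP-D3(BJ)/def2-SVP in the gas phase lies 4.1 kcal/mol under the calculated value.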